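`F[C:6]1=[CH:3][CH:5]=[CH:4][C@H:8]1[SiH3:7]`

A: Si7-C6 has to be made and Si7-C8 has to be broken in `F[C:6]1=[CH:3][CH:5]=[CH:4][C@H:8]1[SiH3:7]>>F[C@:6]1([SiH3:7])[CH:3]=[CH:5][CH:4]=[CH:8]1`.

B: Where does the silyl group stand at each end?

A: On the left it stands on C8, the only ring carbon with four single bonds. The ring has five carbons, C6 carries the fluorine, and the double bonds are drawn at C6-C3 and C5-C4. On the right C6 is the ring carbon with four single bonds, bearing both the fluorine and the silyl group, and the double bonds are drawn at C3-C5 and C8-C4. C6 and C8 are ring neighbours, so the silyl group ends on the adjacent ring carbon.

B: Does the fluorine move? And the hydrogen on C8?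

A: Neither moves. The fluorine stays on C6 in both drawings, and the hydrogen stays on C8.

B: So the bonding inside the ring has to change as well. Name those bonds.

A: C6-C3 drops to a single bond and C5-C4 drops to a single bond. C3-C5 rises to a double bond and C8-C4 rises to a double bond.

B: Give the step its name.

A: As drawn, from left to right, this step is a [1,5]-sigmatropic shift of a silyl group around a cyclopentadiene ring.

B: What is open, then?

A: Three questions. How high is the transition state? Where does it lie in the stretch in which the bonds change? Do Si7-C6 and Si7-C8 change together, or one after the other?

B: Conventions come before any number.

A: Barriers are counted from the minimum at the reactant end of the path; unless something else is named they are given in electronic energy, in the gas phase, at B3LYP-D3(BJ)/def2-SVP. Also, the bond orders are of Wiberg's kind, in the IAO basis.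

B: Then the silicon, with its old bond and its new one. What do Si7-C8 and Si7-C6 look like on the way up to the saddle point?

A: At 48% of the stretch of the path in which the bonds change the electronic energy at B3LYP-D3(BJ)/def2-SVP in the gas phase is 17.7 kcal/mol above the minimum at the reactant end of the path, with Si7-C6 at 2.24 Å (bond order 0.28), Si7-C8 at 2.12 Å (0.55).

B: Now the saddle point itself. Where does it stand, and how high?

A: The transition state lies at 60% of the stretch of the path in which the bonds change, and judged by how far the bond changes have come, the transition state is central. The climb comes out as a barrier of 19.8 kcal/mol in electronic energy above the minimum at the reactant end of the path at B3LYP-D3(BJ)/def2-SVP in the gas phase. Beside it stands a barrier of 18.1 kcal/mol in electronic energy above the minimum at the reactant end of the path at ωB97M-V/def2-TZVP//B3LYP-D3(BJ)/def2-SVP in the gas phase.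

B: How many stages does the path have?

A: The path has a single stage.

B: And the two silicon bonds: together, or one after the other?

A: Si7-C6 reaches half of its change at 57% of the stretch of the path in which the bonds change, and Si7-C8 reaches half of its change at 56% of that stretch.

B: Now look past the saddle point, at the silicon again. What do Si7-C6 and Si7-C8 look like there?

A: At 97% of the stretch of the path in which the bonds change the electronic energy at B3LYP-D3(BJ)/def2-SVP in the gas phase is 11.6 kcal/mol above the minimum at the reactant end of the path, with Si7-C6 at 1.97 Å (bond order 0.74), Si7-C8 at 2.57 Å (0.08). At 97% of that stretch the path is not yet at its end: the energy there lies 2.3 kcal/mol above the minimum at the product end of the path. The step has a reaction energy in electronic energy between the minima at the two ends of the path at B3LYP-D3(BJ)/def2-SVP in the gas phase that comes to 9.3 kcal/mol.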